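Begin with what is drawn on the two sides of the arrow: `C[N+:3](=[CH2:1])[CH2-:4].CNC(=O)[CH:8]=[CH2:2]>>CNC(=O)[C@H:8]1[CH2:4][N:3](C)[CH2:1][CH2:2]1`. Partner A is `[CH2:1]=[N+:3]([CH2-:4])C`, which bears C1, N3 and C4, and partner B is `[CH2:2]=[CH:8]C(=O)NC`, which bears C2 and C8. In partner A, N3 carries a methyl group and sits between the two methylene ends, C1 and C4. In partner B, C2 is a bare methylene end, joined by the double bond to C8, and C8 carries the methylcarbamoyl group.

As drawn, from left to right, this step is a 1,3-dipolar cycloaddition of an azomethine ylide to an alkene.

Two bonds have to form: C1-C2 and C4-C8. They close a ring of five atoms in the product, with N3 in the ring and the methylcarbamoyl group on C8. C1-N3 and C2-C8 are drawn double on the left, and each drops to a single bond.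

What could one say from the drawing alone? The forecaster reasoned that the ends of partner A were alike, and that partner B would set any difference between the two new bonds. It reasoned that the largest orbital coefficient should sit on C2, since the methylcarbamoyl group would draw density away from C8. The forecaster expected C1-C2 to be further along than C4-C8 at the transition state. It guessed a distance for each of these bonds there, with C1-C2 the shorter. The forecaster thought partner A highly reactive toward partner B. It guessed a figure for the barrier on that ground.

Now the saddle point itself. The reacting atoms form a ring of five atoms there, in the exo arrangement, with the carbonyl group on C8 s-trans. The calculation locates it with a single imaginary frequency of 51i cm-1. How far apart are the atoms that must bond? The optimised structure has 3.14 Å for C1-C2 and 3.00 Å for C4-C8 at the transition state. The forecast of 2.25 Å for C1-C2 turned out 0.89 Å too short. The forecast of 2.50 Å for C4-C8 turned out 0.50 Å too short. For scale, the product end of the path has C1-C2 at 1.55 Å at the product end of the path and C4-C8 at 1.57 Å.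

By bond order is meant the Wiberg bond order in the IAO basis, by charge the IAO charge, at B3LYP-D3(BJ)/def2-SVP. Read that way, the saddle point carries a C1-C2 bond order of 0.06 at the transition state and a C4-C8 bond order of 0.05. C1-C2 stands at 5% of its change in bond order, and C4-C8 stands at 4% of its change in bond order. The blind forecast that C1-C2 would be further along than C4-C8 at the transition state does not hold: C1-C2 and C4-C8 are about equally far along at the transition state. The motion across the saddle point gives another look at the same pair: C1-C2 makes up 81% of the stretching of the two forming bonds in the imaginary mode, and C4-C8 makes up 19% of the stretching of the two forming bonds in the imaginary mode. What of the bonds already present? Partner A keeps a C1-N3 bond order of 1.37 at the transition state and an N3-C4 bond order of 1.42, and partner B keeps a C2-C8 bond order of 1.87. This is an early transition state.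

Which partner gives up electrons on the way to this point? Partner A has given up 0.08 e of charge at the transition state, and partner B has taken up 0.08 e of charge at the transition state. The orbitals of the two partners come next: the gap from the HOMO of partner B to the LUMO of partner A at B3LYP-D3(BJ)/def2-SVP, 6.8 eV, is larger than the gap from the HOMO of partner A to the LUMO of partner B at B3LYP-D3(BJ)/def2-SVP, 3.2 eV.

How high is the climb? Here the level is ωB97M-V/def2-TZVP//B3LYP-D3(BJ)/def2-SVP in the gas phase, energies are told in electronic energy and a barrier is measured from the separated molecules, save where something else is named. The calculation arrives at a barrier that comes to -5.1 kcal/mol in electronic energy above the separated molecules at ωB97M-V/def2-TZVP//B3LYP-D3(BJ)/def2-SVP in the gas phase. Beside it stands a barrier that comes to 1.3 kcal/mol in electronic energy above the complex of the two partners at ωB97M-V/def2-TZVP//B3LYP-D3(BJ)/def2-SVP in the gas phase.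

Counted from the separated molecules this barrier is negative: the two first bind to a complex 6.4 kcal/mol below them, and the saddle point still lies below where they started.

On the height of the climb, the blind forecast of 6.0 kcal/mol for the barrier in electronic energy above the separated molecules at ωB97M-V/def2-TZVP//B3LYP-D3(BJ)/def2-SVP in the gas phase turned out 11.1 kcal/mol too high. And where does the step end? The two partners finish as the ring, with a reaction energy that comes to -73.9 kcal/mol in electronic energy between the separate, relaxed molecules of the two sides at ωB97M-V/def2-TZVP//B3LYP-D3(BJ)/def2-SVP in the gas phase.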